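`C/[N+:4]([CH2-:3])=[CH:7]/C#N.FC(F)(F)[CH:8]=[CH2:5]>>C[N:4]1[CH2:3][C@@H:8](C(F)(F)F)[CH2:5][C@H:7]1C#N`

`C/[N+:4]([CH2-:3])=[CH:7]/C#N.C1CC1[CH:8]=[CH2:5]>>C[N:4]1[CH2:3][C@@H:8](C2CC2)[CH2:5][C@H:7]1C#N`

Taken from left to right as drawn, the one reaction is a 1,3-dipolar cycloaddition of an azomethine ylide to an alkene and so is the other.

The single change between the two reactions is the group on C8: the trifluoromethyl member carries a trifluoromethyl group there, the cyclopropyl member a cyclopropyl group. On the left-hand side of each member stand two separate molecules: the azomethine ylide, with a formal negative charge on C3 and a formal positive charge on N4, and an alkene whose double bond joins C8 to the methylene carbon C5. On the right-hand side of each stands one molecule, built on a five-membered ring with one nitrogen and drawn without formal charges. Two bonds form, C7-C5 and C3-C8, and they close the ring. The C5-C8 double bond drops to a single bond. The carbon-nitrogen double bond of the ylide is a single bond on the right-hand side. As drawn, no link between two atoms is gone. On the left-hand side the changed group stands directly on C8, an alkene carbon and an atom whose bonds change. On the right-hand side it stands directly on C8 again, now a ring carbon bonded to C3 and C5.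

A reaction energy is, for both members, the difference between the separate, relaxed molecules of the two sides, left-hand side subtracted from right-hand side; at neither level is a structure relaxed again: reactants and products stand as optimised at B3LYP-D3(BJ)/def2-SVP; lower means more negative or less positive, and a lower member is named only where the two differ by more than 1.0 kcal/mol; the reaction energies compared are electronic ones, for the gas phase.

The reaction energies at B3LYP-D3(BJ)/def2-SVP are -59.8 kcal/mol (the trifluoromethyl member) and -58.3 kcal/mol (the cyclopropyl member), so that the trifluoromethyl member lies 1.5 kcal/mol lower.

At ωB97M-V/def2-TZVP, -66.0 kcal/mol is computed as the reaction energy of the trifluoromethyl member, -65.2 kcal/mol as that of the cyclopropyl member: too close to call, the difference being 0.8 kcal/mol.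

On paper, the cyclopropyl member's reaction forwards and the trifluoromethyl member's backwards add up to an exchange, whose energy is the cyclopropyl member's reaction energy less the trifluoromethyl member's.

Between B3LYP-D3(BJ)/def2-SVP and ωB97M-V/def2-TZVP the shifts in reaction energy are -6.2 kcal/mol for the trifluoromethyl member, -6.9 kcal/mol for the cyclopropyl member; the difference reads +1.5 kcal/mol at B3LYP-D3(BJ)/def2-SVP and +0.8 kcal/mol at ωB97M-V/def2-TZVP and so changes by 0.7 kcal/mol.

The count for this class covers 381 pairs built from 354 reactions: a pair's difference changes by a median of 0.6 kcal/mol, against 6.8 kcal/mol for a reaction energy alone, both as sizes; in eight pairs out of ten the change is 1.3 kcal/mol or less; of 298 pairs with a lower member at B3LYP-D3(BJ)/def2-SVP, that member is still the lower at ωB97M-V/def2-TZVP in 265, the other one in 1, and the call is too close in 32; this pair was itself counted.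

For one more pair from the class, carry the difference at B3LYP-D3(BJ)/def2-SVP over unchanged; eight times out of ten the difference at ωB97M-V/def2-TZVP lies within 1.3 kcal/mol of that; the ranking is kept in 265 of 298 ranked pairs; the 0.6 kcal/mol of a difference compares with 6.8 kcal/mol for a reaction energy on its own: at least double; whether either level is right in itself, these counts do not say.

The rule, applied to this pair, misses by 0.7 kcal/mol, within the 1.3 kcal/mol allowed; and a ranking is possible at B3LYP-D3(BJ)/def2-SVP (the trifluoromethyl member lower) but not at ωB97M-V/def2-TZVP.

How often such an estimate holds was counted on some computed cases of the class; for further cases it may hold less often.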